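In `COc1ccc([C:4]([CH:9]=[CH2:8])=[CH2:7])cc1.N#C[C:1]#[CH:2]>>COc1ccc([C:4]2=[CH:9][CH2:8][C:1](C#N)=[CH:2][CH2:7]2)cc1`, C4 carries a para-methoxyphenyl group and stands next to the reacting end C7, while C1 of the alkyne carries the cyano group and C2 carries hydrogen. The other reacting end, C8, is joined through C9 to C4. Two bonds form, C8-C1 and C7-C2, and the product holds a six-membered ring. In the drawn product, C9-C4 rises to a double bond, C8-C9 and C4-C7 drop to single bonds, and C1-C2 ends as a double bond.

The step drawn here, read from left to right, is a Diels-Alder reaction with an alkyne as the dienophile.

The forecaster reasoned that the methoxy group would push electron density through the ring into the diene. It reasoned that the cyano group would pull density from the alkyne. It expected this pairing to lower the barrier relative to the unsubstituted parent reaction, and it judged that the extra conjugation in the diene would cost little. For the reaction energy, the forecaster reasoned that two pi bonds would be traded for two sigma bonds. It expected the conversion of a triple bond into a double bond to be particularly rewarding, and it expected only a small penalty from lost conjugation at the cyano and aryl groups.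

Here the level is ωB97M-V/def2-TZVP//B3LYP-D3(BJ)/def2-SVP in the gas phase, energies are told in electronic energy and a barrier is measured from the separated molecules, save where something else is named. The saddle point of the step lies at a barrier of 17.9 kcal/mol above the separated molecules, in electronic energy at ωB97M-V/def2-TZVP//B3LYP-D3(BJ)/def2-SVP in the gas phase. The blind forecast of 18.0 kcal/mol for the barrier in electronic energy above the separated molecules at ωB97M-V/def2-TZVP//B3LYP-D3(BJ)/def2-SVP in the gas phase came out 0.1 kcal/mol too high, which counts as a hit.

Zero-point energy comes in next, giving a barrier of 18.9 kcal/mol above the separated molecules, in electronic energy with zero-point energy at ωB97M-V/def2-TZVP//B3LYP-D3(BJ)/def2-SVP in the gas phase. Enthalpy gives a barrier of 18.3 kcal/mol above the separated molecules, in enthalpy at ωB97M-V/def2-TZVP//B3LYP-D3(BJ)/def2-SVP in the gas phase. Free energy brings a barrier of 29.8 kcal/mol above the separated molecules, in free energy (harmonic, 1 atm) at ωB97M-V/def2-TZVP//B3LYP-D3(BJ)/def2-SVP in the gas phase. Going from electronic energy to free energy (harmonic, 1 atm) at B3LYP-D3(BJ)/def2-SVP in the gas phase raises the barrier, counted from the separated molecules, by 11.9 kcal/mol.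

The treatment of low modes after Grimme gives each vibration an entropy between that of a harmonic oscillator and that of a free rotor, closer to the rotor the softer the vibration, while zero-point energy and enthalpy stay harmonic. That treatment yields a barrier of 30.6 kcal/mol above the separated molecules, in free energy (low modes after Grimme, 1 atm) at ωB97M-V/def2-TZVP//B3LYP-D3(BJ)/def2-SVP in the gas phase. A change of standard state gives a barrier of 27.9 kcal/mol above the separated molecules, in free energy (harmonic, 1 M) at ωB97M-V/def2-TZVP//B3LYP-D3(BJ)/def2-SVP in the gas phase. The same change applied to the Grimme treatment gives a barrier of 28.7 kcal/mol above the separated molecules, in free energy (low modes after Grimme, 1 M) at ωB97M-V/def2-TZVP//B3LYP-D3(BJ)/def2-SVP in the gas phase.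

The path ends with a reaction energy that comes to -66.3 kcal/mol between the minima at the two ends of the path, in electronic energy at ωB97M-V/def2-TZVP//B3LYP-D3(BJ)/def2-SVP in the gas phase. The geometry method gives a reaction energy that comes to -66.4 kcal/mol between the minima at the two ends of the path, in electronic energy at B3LYP-D3(BJ)/def2-SVP in the gas phase. The overall step has a reaction energy that comes to -69.4 kcal/mol between the separate, relaxed molecules of the two sides, in electronic energy at ωB97M-V/def2-TZVP//B3LYP-D3(BJ)/def2-SVP in the gas phase. The blind forecast of -55.0 kcal/mol for the reaction energy in electronic energy between the separate, relaxed molecules of the two sides at ωB97M-V/def2-TZVP//B3LYP-D3(BJ)/def2-SVP in the gas phase came out 14.4 kcal/mol too high.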